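How high is the barrier of this step at three levels of theory, and how far apart do those levels put it?

In `[H]/N=[CH:3]/[CH:8](C=C)[NH2:9]`, C8 carries a vinyl group and the amino nitrogen N9, which bears H9, and C8 is joined to C3, the carbon of an imine group. The partner `[NH:2]=[CH2:7]` is an imine with only hydrogens on C7 and N2. Written out, the step is `[NH:2]=[CH2:7].[H]/N=[CH:3]/[CH:8](C=C)[NH2:9]>>[H]/[N:9]=[CH:8]/C=C.[H]/N=[CH:3]/[CH2:7][NH2:2]`. C7-C3 forms and N2-H9 forms, while C3-C8 breaks and H9-N9 breaks. C8-N9 rises to a double bond and C7-N2 drops to a single bond. The hydrogen H9 passes from N9 to N2, and C7 takes the place of C8 on C3. At the saddle point the reacting atoms form a ring of six atoms: C7, C3, C8, N9, H9 and N2.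

The saddle point and the minima on both sides were optimised at B3LYP-D3(BJ)/def2-SVP in gas phase, and each other level is a single point on those structures. What barrier does each level give, what reaction energy goes with it, and how far does each single point stand from the level of the optimisation?

What follows is electronic energy at B3LYP-D3(BJ)/def2-SVP in the gas phase wherever nothing else is named, with each barrier counted from the separated molecules. For the step drawn above, the calculation gives a barrier in electronic energy above the separated molecules at B3LYP-D3(BJ)/def2-SVP in the gas phase that comes to 45.1 kcal/mol. The first single point yields a barrier in electronic energy above the separated molecules at B3LYP/def2-SVP//B3LYP-D3(BJ)/def2-SVP in the gas phase that comes to 51.3 kcal/mol. The second single point, with another functional and another basis set, returns a barrier in electronic energy above the separated molecules at M06-2X/def2-TZVP//B3LYP-D3(BJ)/def2-SVP in the gas phase that comes to 55.6 kcal/mol.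

Now the energy of the whole step. The optimisation's own level comes with a -8.3 kcal/mol reaction energy in electronic energy between the separate, relaxed molecules of the two sides at B3LYP-D3(BJ)/def2-SVP in the gas phase. The first single point brings a -9.7 kcal/mol reaction energy in electronic energy between the separate, relaxed molecules of the two sides at B3LYP/def2-SVP//B3LYP-D3(BJ)/def2-SVP in the gas phase. The second single point brings a -7.4 kcal/mol reaction energy in electronic energy between the separate, relaxed molecules of the two sides at M06-2X/def2-TZVP//B3LYP-D3(BJ)/def2-SVP in the gas phase.

How far does each single point stand from the barrier at the level of the optimisation? Set against B3LYP-D3(BJ)/def2-SVP, B3LYP/def2-SVP//B3LYP-D3(BJ)/def2-SVP raises the barrier, counted from the separated molecules, by 6.2 kcal/mol, both in electronic energy in the gas phase. For the second single point, set against B3LYP-D3(BJ)/def2-SVP, M06-2X/def2-TZVP//B3LYP-D3(BJ)/def2-SVP raises the barrier, counted from the separated molecules, by 10.6 kcal/mol, both in electronic energy in the gas phase.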